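Start with me at the reactant end of the path, where every bond still stands as drawn: `CC(C)[N+:5](=[CH2:1])[C-:9](C#N)[C:2](C)=[O:3]>>CC(C)[N:5]1[CH2:1][O:3][C:2](C)=[C:9]1C#N`. The step drawn here, read from left to right, is a ring closure of an acyl azomethine ylide to a 4-oxazoline.

Read the left side with me. N5 carries a formal positive charge and an isopropyl group, and it is double-bonded to the methylene carbon C1. Its other carbon neighbour, C9, carries a formal negative charge and a cyano group. C9 is also bonded to C2, the carbonyl carbon of an acetyl group, and the oxygen of that carbonyl is O3. Add up the two formal charges and you see a neutral molecule. Trace the chain from C1 through N5, C9 and C2 to O3: its two ends are the atoms that join.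

Now the right side. The product is a five-membered ring with no formal charges. Walk round it and you meet N5, C1, O3, C2 and C9. Count neighbours and you see the change at O3: on the left it is bonded to C2 alone, on the right to C2 and C1. So C1-O3 forms, and it is the one new bond in the drawing. N5-C1 drops to a single bond and C2-O3 drops to a single bond, while C9-C2 rises to a double bond.

You need two conventions for the walk along the path. Here the level is B3LYP-D3(BJ)/def2-SVP in the gas phase, energies are told in electronic energy and a barrier is measured from the minimum at the reactant end of the path, save where something else is named. Also, by bond order is meant the Wiberg bond order in the IAO basis. The path has a single stage.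

Keep your eye on the pair C1 and O3. Take C1-O3 here: the point at 24% of the stretch of the path in which the bonds change has an electronic energy at B3LYP-D3(BJ)/def2-SVP in the gas phase of 6.2 kcal/mol above the minimum at the reactant end of the path, with 2.26 Å for C1-O3 (bond order 0.21).

Where does the transition state lie? The transition state is reached at 48% of the stretch of the path in which the bonds change.

How high is the barrier? You are looking at a barrier that comes to 7.1 kcal/mol in electronic energy above the minimum at the reactant end of the path at B3LYP-D3(BJ)/def2-SVP in the gas phase. Right beside it stands a barrier that comes to 5.1 kcal/mol in electronic energy above the minimum at the reactant end of the path at ωB97M-V/def2-TZVP//B3LYP-D3(BJ)/def2-SVP in the gas phase.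

Is that transition state early or late with respect to the forming bond? At the transition state the forming bond stands at 34% of its change in bond order; under 40% counts as early and over 60% as late, so it is early; the per cent of the stretch measures something else, the place on the way.

And where along the stretch does C1-O3 reach the midpoint of its change? C1-O3 reaches half of its change at 61% of the stretch of the path in which the bonds change.

Now look again at C1-O3: the point at 96% of the stretch of the path in which the bonds change has an electronic energy at B3LYP-D3(BJ)/def2-SVP in the gas phase of 2.3 kcal/mol below the minimum at the reactant end of the path, with 1.53 Å for C1-O3 (bond order 0.83). The point at 96% of that stretch is not the path's end: its energy stands 2.2 kcal/mol above the minimum at the product end of the path. The whole step carries a reaction energy of -4.5 kcal/mol in electronic energy between the minima at the two ends of the path at B3LYP-D3(BJ)/def2-SVP in the gas phase.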